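Bonds to be made and broken, by label, for `C/[CH:4]=[S+:8]/[O-:7].CO[CH:2]=[CH2:1]>>CO[C@@H:2]1[O:7][S:8][C@@H:4](C)[CH2:1]1`: C4-C1 and O7-C2 form, and none breaks outright.

As drawn, from left to right, this step is a 1,3-dipolar cycloaddition of a sulfine (a thiocarbonyl oxide) to an alkene. This sulfine has two forms, and this step starts from the one with the larger group on carbon across from the oxygen; its barrier and reaction energy count from that form alone.

The sulfine `C/[CH:4]=[S+:8]/[O-:7]` has C4 carrying a methyl group and a hydrogen, double-bonded to S8, the formal cation, and S8 bonded to O7, the formal anion. The alkene `[CH2:1]=[CH:2]OC` has C1 as a methylene end and C2 carrying a hydrogen and the methoxy group. C4-S8 drops to a single bond. C1-C2 drops to a single bond. The product `CO[C@H:2]1[CH2:1][C@H:4](C)[S:8][O:7]1` is a neutral five-membered ring, running O7, S8, C4, C1, C2, with stereocentres at C4 and C2.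

Every barrier is taken from the separated molecules; every structure stays as optimised in the gas phase; a solvent model changes the energy alone; barriers are told in electronic energy, at B3LYP-D3(BJ)/def2-SVP. For this step the calculation gives a barrier of 4.8 kcal/mol in the gas phase and of 7.1 kcal/mol in a conductor-like polarizable continuum model of acetonitrile; the shift with the change of medium is +2.3 kcal/mol. Among the steps counted for the class, 492 in all, the median shift of the barrier is +2.5 kcal/mol; eight of ten lie between +1.2 kcal/mol and +3.6 kcal/mol; this step belongs to those counted and lies within that span. When a further step of the class is taken up, the barrier in the conductor-like model of acetonitrile is estimated as the one in the gas phase plus 2.5 kcal/mol, plus or minus 1.3 kcal/mol, the span's greatest distance from the median; the margin tells how well the one medium's barrier can stand in for the other's, nothing on the continuum model's accuracy; at 1.3 kcal/mol the margin is over half of the median's 2.5 kcal/mol: the rule says which way the barrier shifts rather than how far. Carried out on this step, the rule gives 4.8 kcal/mol plus 2.5 kcal/mol, that is 7.3 kcal/mol, and the calculation in the conductor-like model of acetonitrile has 7.1 kcal/mol; the gap, 0.2 kcal/mol, lies inside the margin; with nothing added the gap would be 2.3 kcal/mol. Oxidised sulfur needs a larger basis than def2-SVP. B3LYP-D3(BJ)/def2-SVP puts this step's gas-phase barrier too low: on the same geometries ωB97M-V/def2-TZVP gives 15.1 kcal/mol.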